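`C[CH:5]=[N+:6]=[N-:8].COC(=O)C[C:7]#[CH:9]`

Question: follow the addition of the diazo compound to the alkyne along its path, from the two reactants to the new ring, and state how high the barrier is.

The bonds change in a ring of five atoms, C5, N6 and N8 of the diazo compound with C7 and C9 of the alkyne, in the reaction `C[CH:5]=[N+:6]=[N-:8].COC(=O)C[C:7]#[CH:9]>>COC(=O)C[C:7]1=[CH:9][N:8]=[N:6][C@@H:5]1C`. The step drawn here, read from left to right, is a 1,3-dipolar cycloaddition of a diazo compound to an alkyne.

In the diazo compound C5 carries a methyl group and one hydrogen, and the chain of C5, N6 and N8 is drawn with a formal positive charge on N6 and a formal negative charge on N8. In the alkyne C9 carries one hydrogen, while C7 carries the methylene group that links it to the methyl ester. Two new bonds form: C5-C7 joins the carbon end of the diazo compound to the substituted alkyne carbon, and N8-C9 joins the terminal nitrogen to the carbon that bears hydrogen. C5-N6 drops to a single bond. C7-C9 drops to a double bond in the drawn ring, which keeps the methylene arm on C7 and the methyl group on C5. The formal charges on N6 and N8 are gone in the drawn product, which is neutral.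

In what comes, energies are given in electronic energy at B3LYP-D3(BJ)/def2-SVP in the gas phase and a barrier is counted from the complex of the two partners, unless something else is named. By bond order is meant the Wiberg bond order in the IAO basis, by charge the IAO charge.

The two bonds to read along the path are C5-C7 and N8-C9. Once 25% of the stretch of the path in which the bonds change lies behind, the electronic energy at B3LYP-D3(BJ)/def2-SVP in the gas phase has come to 15.3 kcal/mol above the complex of the two partners; C5-C7 measures 2.37 Å (bond order 0.21), N8-C9 measures 2.37 Å (0.20).

Where does the transition state lie? The transition state lies at 31% of the stretch of the path in which the bonds change.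

How high does it stand? The calculation gives a barrier of 15.9 kcal/mol in electronic energy above the complex of the two partners at B3LYP-D3(BJ)/def2-SVP in the gas phase. Beside it stands a barrier of 17.9 kcal/mol in electronic energy above the complex of the two partners at ωB97M-V/def2-TZVP//B3LYP-D3(BJ)/def2-SVP in the gas phase.

Is this transition state early or late? Early or late is judged here by the bond orders: on average the two forming bonds have come 26% of their way at the transition state (early under 40%, late over 60%), which makes it early; the place on the way, in per cent of the stretch, is a second measure. The path runs in one stage.

Beyond the transition state the atoms to read remain C5, C7, N8 and C9. Once 77% of the stretch of the path in which the bonds change lies behind, the electronic energy at B3LYP-D3(BJ)/def2-SVP in the gas phase has come to 20.7 kcal/mol below the complex of the two partners; C5-C7 measures 1.70 Å (bond order 0.88), N8-C9 measures 1.86 Å (0.80).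

The path goes on beyond the point at 77% of that stretch: the energy there is still 31.8 kcal/mol above the minimum at the product end of the path. The step has a -52.5 kcal/mol reaction energy in electronic energy between the minima at the two ends of the path at B3LYP-D3(BJ)/def2-SVP in the gas phase.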